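`COC(=O)[C:10]1=[C:2](c2cccc(Cl)c2)[N:6](C)[C:1](=[O:8])[C:7]1=[O:4]`

A: N6 carries a methyl group, and next to it C2 carries a chlorinated phenyl ring. C10 carries the ester group and is double-bonded to C2. C1 sits between N6 and C7, and these two carbons carry the carbonyl oxygens O8 and O4. The step as drawn is `COC(=O)[C:10]1=[C:2](c2cccc(Cl)c2)[N:6](C)[C:1](=[O:8])[C:7]1=[O:4]>>COC(=O)[C:10](/[C:2](c1cccc(Cl)c1)=[N:6]/C)=[C:7]=[O:4].[C-:1]#[O+:8]`.

B: What do we call it?

A: The step drawn here, read from left to right, is a loss of carbon monoxide from a pyrrole-2,3-dione to an imidoylketene.

B: And which bonds are involved?

A: N6-C1 breaks and C1-C7 breaks, so C1 leaves with O8. As drawn, N6-C2 rises to a double bond, C10-C2 drops to a single bond, C7-C10 rises to a double bond and C1-O8 rises to a triple bond.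

B: What would one expect from the structures alone?

A: The forecaster reasoned that C1-C7, between two carbonyl carbons, would be weak. It judged that the N6-C1 amide bond would resist stretching until the ring had loosened. It expected C1-C7 to change before N6-C1. It pictured the nitrogen lone pair swinging into the forming imine only past the saddle point.

B: And the shape of the path?

A: The forecaster concluded that this staggering would give two stages. It reasoned that the transition state would be late because C1-C7 would have to be nearly broken before the amide gave way.

B: And the height?

A: The forecaster reasoned that an extrusion of this kind would need heat, and it guessed a figure for the barrier.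

B: On what footing do the numbers stand?

A: In the calculation, unless something else is named, an energy here is an electronic energy at B3LYP-D3(BJ)/def2-SVP in the gas phase, and a barrier is counted from the minimum at the reactant end of the path. For the bonds, by bond order is meant the Wiberg bond order in the IAO basis, by charge the IAO charge.

B: Where do N6-C1 and C1-C7 stand low on the climb?

A: At 1% of the stretch of the path in which the bonds change the electronic energy at B3LYP-D3(BJ)/def2-SVP in the gas phase is 10.3 kcal/mol above the minimum at the reactant end of the path, with N6-C1 at 1.43 Å (bond order 1.05), C1-C7 at 1.68 Å (0.80).

B: Where does the transition state lie?

A: The transition state comes at 55% of the stretch of the path in which the bonds change. The blind forecast that the transition state would be late holds: judged by how far the bond changes have come at the transition state, 73% on average (under 40% early, over 60% late), the transition state is late; the per cent of the stretch says where it lies on the way, which is another measure. On the form of the path, the blind forecast that the path would run in two stages does not hold: the path has a single stage.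

B: Do N6-C1 and C1-C7 change together or one after the other?

A: N6-C1 reaches half of its change at 36% of the stretch of the path in which the bonds change, and C1-C7 reaches half of its change at 40% of that stretch. The blind forecast that C1-C7 would change before N6-C1 along the path stays open: the calculation does not settle it.

B: How high is the climb?

A: The calculation gives a 42.4 kcal/mol barrier in electronic energy above the minimum at the reactant end of the path at ωB97M-V/def2-TZVP//B3LYP-D3(BJ)/def2-SVP in the gas phase. Beside it stands a 45.4 kcal/mol barrier in electronic energy above the minimum at the reactant end of the path at B3LYP-D3(BJ)/def2-SVP in the gas phase. The blind forecast of 38.0 kcal/mol for the barrier in electronic energy above the minimum at the reactant end of the path at B3LYP-D3(BJ)/def2-SVP in the gas phase lies 7.4 kcal/mol under the calculated value.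

B: Past the saddle point, where do N6-C1 and C1-C7 stand?

A: At 98% of the stretch of the path in which the bonds change the electronic energy at B3LYP-D3(BJ)/def2-SVP in the gas phase is 40.7 kcal/mol above the minimum at the reactant end of the path, with N6-C1 at 2.52 Å (bond order 0.10), C1-C7 at 2.80 Å (0.03). At 98% of that stretch the path is not yet at its end: the energy there lies 4.9 kcal/mol above the minimum at the product end of the path. The step has a reaction energy in electronic energy between the minima at the two ends of the path at B3LYP-D3(BJ)/def2-SVP in the gas phase that comes to 35.8 kcal/mol. For steps of this kind the more reliable ωB97M-V/def2-TZVP puts the reaction energy about 9 kcal/mol lower than B3LYP-D3(BJ)/def2-SVP does, which would make it about +27 kcal/mol for this step.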